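In `C=[C:3](C/[N:6]=[C:5](/C)O)[NH2:9]>>C=[C:3]1C[N:6]1[C:5](C)(O)[NH2:9]`, C3 of the reactant is an alkene carbon: it bears a terminal methylene group through its double bond, the amino group with N9 and its two hydrogens, and a methylene link that leads to N6. N6 carries no hydrogen and stands in a double bond to C5, and C5 bears a methyl group and a hydroxyl group. Its class: steps of two public data sets, computed anew, in which bonds between the same elements form, break and change their order in the same pattern. The reactant is an open chain with no ring, and no atom on either side of the drawing carries a formal charge. In that chain N9 and C5 share no bond, and C3 and N6 are joined through the methylene link alone. Four bonds between labelled atoms change in this step. C3-N9 breaks, so the amino group leaves C3. C5-N9 forms, so the same nitrogen is now attached to C5. C3-N6 forms. C5-N6 drops to a single bond. At the saddle point the reacting atoms C3, N6, C5 and N9 form a ring of four atoms. New in the product is a ring of three atoms, made up of C3, the methylene link and N6, and the terminal methylene group stays on C3 outside that ring. C5 is now a saturated carbon that bears N6, the amino group, the methyl group and the hydroxyl group. No hydrogen changes its atom between the two drawings.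
Electronic energies in the gas phase, barriers from the minimum at the reactant end of the path; both levels on geometries from B3LYP-D3(BJ)/def2-SVP. This step's barrier is 81.6 kcal/mol at M06-2X/def2-TZVP and 80.4 kcal/mol at ωB97M-V/def2-TZVP: it moves by -1.2 kcal/mol. For that change the class's median is -0.8 kcal/mol over 101 steps computed alike; eight of ten lie between -1.9 kcal/mol and +0.4 kcal/mol; this step lies inside that span. For a next step of this class computed alike: add the class's median to the barrier at M06-2X/def2-TZVP and allow for 1.2 kcal/mol: in eight of ten or more of these steps the sum lay that near the barrier at ωB97M-V/def2-TZVP. On this step itself 81.6 kcal/mol with the median added gives 80.8 kcal/mol, 0.4 kcal/mol from the 80.4 kcal/mol at ωB97M-V/def2-TZVP: within that allowance; without the median added the miss is 1.2 kcal/mol; this step is one of the 101 steps counted.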